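`ClC=[C:7]=[O:9].O=[C:6]=[CH:4]C(F)(F)F`

C4-C7 forms and C6-O9 forms, while C4-C6 drops to a single bond and C7-O9 drops to a single bond. Those four bonds are the whole job; every other bond in the drawing keeps its place.

Two small ketenes go in. One is chloroketene, `ClC=[C:7]=[O:9]`. Its central carbon is C7, its oxygen is O9, and its end carbon carries one hydrogen and a chlorine atom. The other is trifluoromethylketene, `O=[C:6]=[CH:4]C(F)(F)F`. Its central carbon is C6, which holds an oxygen that carries no label, and its end carbon is C4, which holds one hydrogen and the trifluoromethyl group. Chloroketene takes part through its carbon-oxygen double bond and keeps its carbon-carbon double bond, and trifluoromethylketene does the reverse.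

The product, `O=[C:6]1[O:9]/[C:7](=C/Cl)[C@H:4]1C(F)(F)F`, has a four-membered ring made of three carbons and one oxygen. Going round the ring, C6 is bonded to O9, O9 to C7, C7 to C4, and C4 back to C6. C6 is now a ring carbonyl carbon and still has its unlabelled oxygen as a double-bonded oxygen outside the ring. O9, which came in with chloroketene, is the ring oxygen, held between C6 and C7. C7 carries a double bond out of the ring to the carbon with the chlorine atom and its hydrogen. That chlorine-bearing carbon stays outside the ring. C4 keeps its hydrogen and the trifluoromethyl group, stands between C6 and C7, and is a stereocentre as drawn.

35 reactions that we have computed ourselves make up a card of this reaction's class: each, as drawn, a [2+2] cycloaddition of two ketenes to a 4-alkylidene beta-lactone (the diketene type), each with a path that joins its two ends; all of them pair two monosubstituted ketenes, lie outside the larger kinds of varied group among these, and have 11 to 14 non-hydrogen atoms in all. Energies are electronic energies at ωB97M-V/def2-TZVP//B3LYP-D3(BJ)/def2-SVP in the gas phase; a barrier counts from the separated molecules. Eight of ten barriers of the card lie between 11.2 kcal/mol and 25.5 kcal/mol; the median is 18.5 kcal/mol. Tried on its own members, each left out in turn, the median of the others misses the calculated barrier by 4.8 kcal/mol on the mean; 26% of these estimates lie within two kcal/mol. Made without this reaction, the estimate is 18.4 kcal/mol. Calculated, the barrier is 22.9 kcal/mol. That lies inside the span of the card's middle eight tenths. The estimate is 4.5 kcal/mol too low; this miss is about as large as the card's mean error, 4.8 kcal/mol. At the saddle point, C4-C7: between 1.63 Å and 1.89 Å in eight of ten of the card's reactions, 1.71 Å by the card's estimate, 1.87 Å in the calculation; C6-O9: between 2.35 Å and 2.48 Å in eight of ten of the card's reactions, 2.41 Å by the card's estimate, 2.26 Å in the calculation. The saddle point is early, judged by how far the bond changes have come.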